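`C[C@@H:7]1[CH:1]=[C:5](C(=O)C(F)(F)F)[CH2:8][N:3]=[N:2]1>>C/[CH:7]=[CH:1]\[C:5](C(=O)C(F)(F)F)=[CH2:8].[N:3]#[N:2]`

`COC(=O)O[C:5]1=[CH:1][C@@H:7](C)[N:2]=[N:3][CH2:8]1>>COC(=O)O[C:5](/[CH:1]=[CH:7]\C)=[CH2:8].[N:2]#[N:3]`

The two reactions drawn here belong to one class: read from left to right, each is a retro-Diels-Alder loss of dinitrogen from a 3,6-dihydropyridazine to a diene.

What stays the same in the trifluoroacetyl member and the methoxycarbonyloxy member is the ring: six-membered, with four carbons and two adjacent nitrogens. These nitrogens, N2 and N3, are joined by a double bond; N2 is bonded to C7, which carries a methyl group, and N3 to the methylene carbon C8. The two remaining ring atoms, C1 and C5, share a carbon-carbon double bond, with C1 attached to C7 and C5 attached to C8. In both reactions C7-N2 and C8-N3 break, and no bond forms between atoms that were apart. Within the remaining skeleton, C7-C1 rises to a double bond, C5-C8 rises to a double bond, C1-C5 drops to a single bond and N3-N2 rises to a triple bond. One group is changed, and it stands on C5: a trifluoroacetyl group, bonded through its carbonyl carbon, in the one member, and a methoxycarbonyloxy group, bonded through oxygen, in the other. C5 is bonded to neither nitrogen; it lies next to C8, which loses its bond to N3. The products are dinitrogen and an open-chain diene, with the changed group on C5 and the methyl group on C7.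

The barriers are given in electronic energy, all of them at B3LYP-D3(BJ)/def2-SVP; two barriers that lie 1.0 kcal/mol or less apart count as too close to call; for either member a barrier is the height above the reactant at its lowest located minimum; each structure is the one optimised in the gas phase, with the solvent model added by a single-point calculation.

In the gas phase one finds a barrier of 12.0 kcal/mol for the trifluoroacetyl member and of 13.3 kcal/mol for the methoxycarbonyloxy member; between the two lies a gap of 1.3 kcal/mol, the trifluoroacetyl member being the lower.

The trifluoroacetyl member comes to a barrier of 14.0 kcal/mol in a conductor-like polarizable continuum model of acetonitrile, the methoxycarbonyloxy member to one of 14.7 kcal/mol: the two lie 0.7 kcal/mol apart, too close to call.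

The trifluoroacetyl member's barrier moves by +2.0 kcal/mol from the gas phase to the conductor-like model of acetonitrile, the methoxycarbonyloxy member's by +1.4 kcal/mol; the methoxycarbonyloxy member's barrier less the trifluoroacetyl member's makes a gap of +1.3 kcal/mol before the change and of +0.7 kcal/mol after, a move of 0.6 kcal/mol.

Over 315 counted pairs, made of 253 reactions of this class, barriers move by 1.9 kcal/mol in the median, gaps by 0.4 kcal/mol, each taken without its sign; in eight of ten pairs the gap moves by 0.8 kcal/mol at most; counted over the 144 pairs whose gap is called in the gas phase: the same order in the conductor-like model of acetonitrile in 124, the other order in 1, too close to call in 19; this pair is among those counted.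

When a further pair of the class is taken up, take the gap in the gas phase as the estimate of the gap in the conductor-like model of acetonitrile, usually to within 0.8 kcal/mol; a single barrier is another matter: its median move, 1.9 kcal/mol, is at least twice the gap's, 0.4 kcal/mol; the 0.8 kcal/mol comes from the spread of the gaps' moves and says nothing of the error of the continuum model.

This pair's gap moves by 0.6 kcal/mol, within the allowance of 0.8 kcal/mol; and the order that is called in the gas phase cannot be called in the conductor-like model of acetonitrile.

How often such an estimate holds was counted on some computed cases of the class; for further cases it may hold less often.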